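As drawn, the reactant `c1coc(/[CH:8]=[CH:9]/[O:7][CH2:2][CH:6]=[CH2:3])c1` carries a furan ring on C8, attached through the ring carbon next to the ring oxygen, and C8 also bears one hydrogen. C8 is doubly bonded to C9, which bears one hydrogen and the ether oxygen O7; the furan ring and O7 stand on opposite sides of that double bond. O7 is also bonded to C2, a methylene carbon. C2 is bonded to C6, which bears one hydrogen and is doubly bonded to the terminal methylene carbon C3. Along the six-atom chain C8, C9, O7, C2, C6, C3, the furan ring is the one substituent; every other position on the carbons of the chain holds hydrogen. The furan ring itself has five ring atoms, four carbons and one oxygen, and none of its bonds changes in this reaction.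

In this one step, C8-C3 forms, joining the two ends of the chain, and O7-C2 breaks, cutting the chain at its middle. In the same step, C9-O7 rises to a double bond, C2-C6 rises to a double bond, C8-C9 drops to a single bond and C6-C3 drops to a single bond. At the transition state, the reacting atoms form a ring of six atoms, in a chair.

The product `c1coc([C@H:8]([CH2:3][CH:6]=[CH2:2])[CH:9]=[O:7])c1` is an aldehyde. C9 keeps its hydrogen and is now the carbonyl carbon, with O7 as the carbonyl oxygen. C8 keeps the furan ring and its hydrogen and now also bears the aldehyde group and a three-carbon chain, which makes it a stereocentre, drawn as one configuration. That chain runs from the methylene carbon C3 through C6, still bearing its hydrogen, to C2, now the terminal methylene carbon of a double bond.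

53 reactions that we have computed ourselves make up a card of this reaction's class: each, as drawn, a Claisen-type [3,3]-sigmatropic rearrangement of an allyl vinyl or allyl aryl ether, sulfide or amine, each with a path that joins its two ends; all of them are computed here along the path that passes through a chair-shaped saddle point, start from a 1-substituted allyl vinyl ether, and vary in the (E) group on the end carbon of the vinyl part. The level is ωB97M-V/def2-TZVP//B3LYP-D3(BJ)/def2-SVP in the gas phase, the energies are electronic, and a barrier counts from the minimum at the reactant end of the path. From 28.3 kcal/mol to 32.2 kcal/mol run the middle eight tenths of the card's barriers; the median of all is 30.5 kcal/mol. With each member left out in turn, the median of the others misses its barrier by 1.0 kcal/mol on the mean and comes within two kcal/mol for 79% of them. The card's estimate for this reaction, made without it, comes to 30.5 kcal/mol. Calculated, the barrier is 31.2 kcal/mol. This barrier lies inside the span in which eight of ten of the card's barriers lie. The estimate is 0.7 kcal/mol too low; this miss is about as large as the card's mean error, 1.0 kcal/mol. At the saddle point, C8-C3: between 2.35 Å and 2.40 Å in eight of ten of the card's reactions, 2.36 Å by the card's estimate, 2.41 Å in the calculation; O7-C2: between 1.92 Å and 1.98 Å in eight of ten of the card's reactions, 1.95 Å by the card's estimate, 1.99 Å in the calculation. As judged by how far its bonds have changed, the saddle point is central.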